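Read the groups on the reacting atoms in `c1(-n2nc(c(/[CH:1]=[CH:8]/C(=O)c3c(ccc(c3)Cl)O)c2)-c2sc(nc2C)C)ccc(F)cc1.[CH:4]1=[CH:3][CH:7]=[CH:2]C1>>c1c(ccc(c1C(=O)[C@H:8]1[C@@H:4]2[CH:3]=[CH:7][C@@H:2](C2)[C@@H:1]1c1c(nn(-c2ccc(cc2)F)c1)-c1sc(nc1C)C)O)Cl`. In the substrate, C1 and C8 are the two carbons of an alkene, and each carries one hydrogen. C1 is attached to a carbon of a pyrazole ring. The neighbouring ring carbon carries a dimethylthiazole ring, and a ring nitrogen carries a fluorophenyl group. C8 is attached to a ketone carbonyl, whose other side is an aryl ring with a chlorine and a hydroxyl group. In the cyclopentadiene, C2 and C4 are both bonded to the methylene carbon of the ring, while C7 and C3 lie between them and carry only hydrogen.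

Which bonds have to change between the drawn sides? The new bonds are C1-C2 and C8-C4. C1-C8, C2-C7 and C3-C4 each drop to a single bond, and C7-C3 becomes a double bond. In the product, the methylene carbon bridges C2 and C4.

This is a Diels-Alder reaction. OrbMol v2 (a neural network potential) supplied both energies and geometries. The potential was trained to match ωB97M-V/def2-TZVPD. Geometries and energies both include a correction from a small network trained on related steps at the potential's target DFT level.

Are the new bonds equally long at the saddle point? In the calculation, C8-C4 at the saddle point, 2.25 Å, is longer than C1-C2, 2.12 Å. For comparison, the new bonds come to C1-C2 at 1.57 Å at the path's end and C8-C4 at 1.55 Å at the product end of the path.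

How far has each bond changed in that same structure? GFN2-xTB provided both the charges and the Wiberg bond orders. The transition state has a bond order of 0.36 for C1-C2 in the transition structure and a bond order of 0.30 for C8-C4. The link between the alkene carbons shows a bond order of 1.39 for C1-C8. Around the cyclopentadiene ring, the values are a bond order of 1.42 for C2-C7, a bond order of 1.41 for C7-C3 and a bond order of 1.47 for C3-C4.

Which partner gives electrons to the other? Here the cyclopentadiene has given up electron density at the transition state, and the substrate has taken up electron density at the transition state.

How high is the barrier? Barriers are counted from the separated molecules, in gas-phase electronic energy. This step has a barrier that comes to 13.6 kcal/mol. The barrier is that of a single initial conformer.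

Where does the energy of the product lie? The computation gives a reaction energy that comes to -27.6 kcal/mol between the separated, relaxed molecules of both sides. The carbonyl group on the alkene lies away from the diene (exo), and the other approach is not told here.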